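Let us begin with what the forecaster could see, and what it could not. The forecaster could see the structures, the bonds that change, the level and the medium, and it could see no number of the calculation. We put the same drawing on the board: `CC(C)/[CH:2]=[S+:6]/[O-:7].COC(=O)[CH:1]=[CH2:5]>>COC(=O)[C@H:1]1[C@@H:2](C(C)C)[S:6][O:7][CH2:5]1`. The step drawn here, read from left to right, is a 1,3-dipolar cycloaddition of a sulfine (a thiocarbonyl oxide) to an alkene. Partner A is `CC(C)/[CH:2]=[S+:6]/[O-:7]`, which bears C2, S6 and O7, and partner B is `[CH2:5]=[CH:1]C(=O)OC`, which bears C1 and C5.

Now we read the drawing. In partner A, C2 carries the isopropyl group and is joined to S6, and S6 carries O7. In partner B, C1 carries the ester group and C5 is the methylene end. Two bonds form, C2-C1 and O7-C5, and they close a five-membered ring of C1, C2, S6, O7 and C5. C2-S6 drops to a single bond, and C1-C5 drops to a single bond. The path on our board is the endo one, with the ester carbonyl s-cis to the C1-C5 double bond.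

From these structures the forecaster reasoned its way toward the saddle point. The forecaster thought that C2 would be the more nucleophilic end of partner A, which is probably mistaken, since in a sulfine that end is normally the oxygen. It reasoned, wrongly, that building C2-C1 would let negative charge gather on C1 and would let the ester carbonyl share it; a nucleophile that bonds to C1 in fact puts the charge on C5, out of conjugation with the ester. It argued that O7 would be a weaker bond former to carbon and would suffer lone-pair repulsion on approach. The forecaster concluded that C2-C1 would be clearly shorter than O7-C5 at the transition state. For the energy, the forecaster judged that partner A would be a moderately good dipole and that partner B would be a good partner for it. The barrier above the weakly bound complex should then sit somewhat below what an unactivated pair would require. The forecaster reasoned that two strong bonds in the making would put the transition state at a central position.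

Now we go through the calculation item by item: lengths, then bond orders, then energies. The saddle point has a single imaginary frequency of 415i cm-1, and the path runs in one stage.

We take the carbon-carbon contact now. The optimised structure has a C2-C1 distance of 2.37 Å at the transition state. The forecast of 2.25 Å for C2-C1 is 0.12 Å shorter than the calculated value and counts as a hit. At the other end of the ring we find an O7-C5 distance of 1.94 Å. The forecast of 2.45 Å for O7-C5 is 0.51 Å longer than the calculated value. The guess that C2-C1 would be clearly shorter than O7-C5 does not hold: O7-C5 is the shorter of the two. Then we meet a C2-C1 distance of 1.55 Å at the product end of the path and an O7-C5 distance of 1.41 Å.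

What does the motion across the saddle point look like? Of the stretching of the two forming bonds in the imaginary mode, C2-C1 makes up 43%, and of the stretching of the two forming bonds in the imaginary mode, O7-C5 makes up 57%.

One convention goes on the board now: the bond orders are of Wiberg's kind, in the IAO basis and the charges are IAO charges, at B3LYP-D3(BJ)/def2-SVP. The two forming bonds stand at a bond order of 0.30 for C2-C1 at the transition state and a bond order of 0.45 for O7-C5. Around them the computed structure has a bond order of 1.37 for C2-S6, a bond order of 1.42 for C1-C5 and a bond order of 1.10 for S6-O7. C2-C1 has covered 31% of the way to its product bond order, and O7-C5 has covered 45% of the way to its product bond order. The two forming bonds have made 38% of their change in bond order on average, with a synchronicity of 0.81 at the transition state.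

Where does that place the saddle point on the path? The blind forecast that the transition state would be central does not hold: this is an early transition state.

Energies come next, and they need their own convention. What follows is electronic energy at ωB97M-V/def2-TZVP on geometries from B3LYP-D3(BJ)/def2-SVP in the gas phase wherever nothing else is named, with each barrier counted from the complex of the two partners. What does it take to bring each partner into shape? The electronic distortion energy of partner A at B3LYP-D3(BJ)/def2-SVP in the gas phase, 12.7 kcal/mol, is larger than that of partner B, 8.4 kcal/mol. Once the two are in that shape, we write down an electronic interaction energy of -18.6 kcal/mol between the two distorted partners at the transition state at B3LYP-D3(BJ)/def2-SVP in the gas phase. For the frontier orbitals, the gap from the HOMO of partner A to the LUMO of partner B at B3LYP-D3(BJ)/def2-SVP, 5.2 eV, is smaller than the gap from the HOMO of partner B to the LUMO of partner A at B3LYP-D3(BJ)/def2-SVP, 5.7 eV.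

Across the whole step the calculation gives a -28.0 kcal/mol reaction energy in electronic energy between the minima at the two ends of the path at ωB97M-V/def2-TZVP//B3LYP-D3(BJ)/def2-SVP in the gas phase. How high is the climb to the saddle point? One figure on the board is a barrier of 2.6 kcal/mol in electronic energy above the separated molecules at B3LYP-D3(BJ)/def2-SVP in the gas phase. The figure we came for is a barrier of 19.6 kcal/mol in electronic energy above the complex of the two partners at ωB97M-V/def2-TZVP//B3LYP-D3(BJ)/def2-SVP in the gas phase. The blind forecast of 16.0 kcal/mol for the barrier in electronic energy above the complex of the two partners at ωB97M-V/def2-TZVP//B3LYP-D3(BJ)/def2-SVP in the gas phase lies 3.6 kcal/mol under the calculated value.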